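I start with the two molecules as drawn. The diene is `o1[cH:7][cH:5][cH:2][cH:8]1`, a ring of five atoms with one oxygen. C7 and C8 are the two carbons next to that oxygen. C5 and C2 sit between them, and each of the four carbons carries one hydrogen. The other molecule is `C[C:4](C#N)=[CH2:1]`. Its double bond is C1-C4. C1 is a plain methylene end. C4 carries both a methyl group and a cyano group.

Now the bonds. C7-C1 forms. C8-C4 forms. C5-C2 rises to a double bond. C7-C5 drops to a single bond, C2-C8 drops to a single bond, and C1-C4 drops to a single bond. The six reacting atoms form a ring of six atoms at the transition state. The oxygen stays as a bridge between C7 and C8 in the product.

Where is the fork? The bonds are the same on both paths. The paths differ in the configuration at C4, the carbon with the methyl and the cyano group. One goes by the name exo and gives `C[C@]1(C#N)C[C@@H]2C=C[C@H]1O2`. The other goes by the name endo and gives `C[C@@]1(C#N)C[C@@H]2C=C[C@H]1O2`. The whole exo reaction reads `o1[cH:7][cH:5][cH:2][cH:8]1.C[C:4](C#N)=[CH2:1]>>C[C@@:4]1(C#N)[C@@H:8]2O[C@@H:7]([CH:5]=[CH:2]2)[CH2:1]1`.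

My questions are these. Which of the two new bonds has come further at the saddle point? Where along the path does each transition state lie? How high is each barrier, and how large is the gap?

I take the bonds. A word on terms: by bond order is meant the Wiberg bond order in the IAO basis, by charge the IAO charge, at B3LYP-D3(BJ)/def2-SVP. C1 and C4 carry different groups, and I ask about the two new bonds on the exo path. The calculation finds that at the exo transition state, C7-C1 is further along than C8-C4. As for position, the transition state is central in both paths. I then set the two saddle points side by side, bond by bond and atom by atom. In the calculation, the two paths are about the same in the share of its change in bond order that C7-C1 has made, the share of its change in bond order that C8-C4 has made, the charge on C7, the charge on C8, the charge on C1 and the charge on C4, all at the transition state.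

Now I need energies. The convention: what follows is electronic energy at ωB97M-V/def2-TZVP on geometries from B3LYP-D3(BJ)/def2-SVP in the gas phase wherever nothing else is named, with each barrier counted from the separated molecules. I take the product side. Computed for the two adducts, the reaction energy in electronic energy between the separate, relaxed molecules of the two sides at ωB97M-V/def2-TZVP//B3LYP-D3(BJ)/def2-SVP in the gas phase on the exo path, -11.7 kcal/mol, is higher than that on the endo path, -13.2 kcal/mol.

Next the barriers from the common zero. For these, the barrier in electronic energy above the separated molecules at ωB97M-V/def2-TZVP//B3LYP-D3(BJ)/def2-SVP in the gas phase on the endo path, 21.1 kcal/mol, and that on the exo path, 21.7 kcal/mol, are about the same. I also look at the energies that belong to the geometries themselves, and there the barrier in electronic energy above the separated molecules at B3LYP-D3(BJ)/def2-SVP in the gas phase on the endo path, 17.3 kcal/mol, and that on the exo path, 17.8 kcal/mol, are about the same.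

What remains is the gap and the verdict. On the gap, the barrier in electronic energy above the separated molecules at ωB97M-V/def2-TZVP//B3LYP-D3(BJ)/def2-SVP in the gas phase of the exo path and that of the endo path lie 0.6 kcal/mol apart, which counts as about the same. On the verdict, the endo path and the exo path lie too close to name a winner.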